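The question is which bonds change when the diazo compound `[CH2:8]=[N+:7]=[N-:9]` meets the imine `C[C:1](C)=[N:4]C(F)(F)F`, and what barrier the step has. In the imine, C1 carries two methyl groups and a double bond to N4, and N4 carries a trifluoromethyl group. In the diazo compound, C8 is a methylene end with two hydrogens and a double bond to N7; N7 stands in the middle of the chain, bears the formal plus charge and has a second double bond to N9, which bears the formal minus charge. The reaction as drawn is `[CH2:8]=[N+:7]=[N-:9].C[C:1](C)=[N:4]C(F)(F)F>>C[C:1]1(C)[CH2:8][N:7]=[N:9][N:4]1C(F)(F)F`. The step drawn here, read from left to right, is a 1,3-dipolar cycloaddition of a diazo compound to an imine. Two bonds form, each between one atom of the diazo compound and one atom of the imine. C8-C1 forms between the methylene end and the carbon with the two methyl groups, and N9-N4 forms between the nitrogen end of the chain and the nitrogen with the trifluoromethyl group. The two outer atoms of the chain C8, N7, N9 thus bind the two atoms of the imine double bond, and no bond breaks. C1-N4 drops to a single bond, and C8-N7 drops to a single bond. No hydrogen, methyl group or fluorine changes its place. The product `C[C:1]1(C)[CH2:8][N:7]=[N:9][N:4]1C(F)(F)F` is one molecule made from two, and what is new in it is a five-membered ring closed by C8-C1 and N9-N4. C1 now has four single bonds and N4 three. The ring holds one double bond, between N7 and N9, and neither of these nitrogens bears a formal charge any more. The geometries come from B3LYP-D3(BJ)/def2-SVP; the barriers, electronic energies in the gas phase, count from the separated molecules. This step's barrier reads 19.1 kcal/mol at B3LYP/def2-SVP and 12.3 kcal/mol at B3LYP-D3(BJ)/def2-SVP, a move by -6.8 kcal/mol. For that change the class's median is -8.5 kcal/mol over 54 steps computed alike; eight of ten lie between -10.2 kcal/mol and -6.6 kcal/mol; this step lies inside that span. The barrier at B3LYP/def2-SVP with the class's median added came within 1.9 kcal/mol of the barrier at B3LYP-D3(BJ)/def2-SVP in eight of ten or more of these steps: allow for as much on a next step of the class. For this step too the sum came within the allowance: 10.6 kcal/mol, 1.7 kcal/mol from its barrier at B3LYP-D3(BJ)/def2-SVP; without the median added the miss is 6.8 kcal/mol; this step is one of the 54 steps counted.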